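`N#C[C:9]#[N+:7][O-:8].O=C1C=C(Cl)C(=O)[CH:6]=[CH:2]1`

A cyano group sits on C9 of `N#C[C:9]#[N+:7][O-:8]`, the carbon at one end of a chain in which C9 is triple-bonded to N7 and N7 is singly bonded to O8. As drawn, N7 carries a formal positive charge and O8 a formal negative charge. The cyano group is the only substituent on this chain. The partner is chloro-para-benzoquinone, `O=C1C=C(Cl)C(=O)[CH:6]=[CH:2]1`, a six-membered ring with two carbonyl groups at opposite ring positions and two carbon-carbon double bonds. Its reacting atoms are C2 and C6, the two ends of the double bond that bears no chlorine. Each of them carries one hydrogen and is bonded to one carbonyl carbon. The chlorine stands on the other double bond, on the ring carbon next to the carbonyl carbon attached to C6. The ring carbon next to the carbonyl carbon attached to C2 carries a hydrogen. The reaction is `N#C[C:9]#[N+:7][O-:8].O=C1C=C(Cl)C(=O)[CH:6]=[CH:2]1>>N#C[C:9]1=[N:7][O:8][C@@H:6]2C(=O)C(Cl)=CC(=O)[C@H:2]12`. The two ends of the chain add across the C2-C6 double bond: C9-C2 forms and O8-C6 forms in the same step, and the reacting atoms make up a ring of five atoms. C9-N7 drops from a triple to a double bond, and C2-C6 drops to a single bond. The product, `N#C[C:9]1=[N:7][O:8][C@@H:6]2C(=O)C(Cl)=CC(=O)[C@H:2]12`, has a five-membered ring of C9, N7, O8, C6 and C2, fused to the six-membered ring through the C2-C6 bond. The cyano group ends up on C9, which is doubly bonded to N7 and singly bonded to C2. O8 links N7 to C6. Both carbonyl groups stay in the six-membered ring, one attached to C2 and one attached to C6. The chlorine stays on the remaining ring double bond, on the carbon next to the carbonyl carbon attached to C6. For this reaction's class there is a card, counted over 54 reactions that we computed ourselves; as drawn, each is a 1,3-dipolar cycloaddition of a nitrile oxide to an alkene, and each has a path that joins its two ends; all of them pair a nitrile oxide with a doubly activated cyclic alkene; the card was counted without this reaction, of which the same holds. A barrier counts from the separated molecules; all energies are electronic, at ωB97M-V/def2-TZVP//B3LYP-D3(BJ)/def2-SVP in the gas phase. On the card the middle eight tenths of the barriers run from 5.1 kcal/mol to 12.6 kcal/mol, around a median of 7.4 kcal/mol: that median is the estimate for this reaction. With each member left out in turn, the median of the others misses its barrier by 2.3 kcal/mol on the mean and comes within two kcal/mol for 56% of them. This reaction's calculated barrier is 12.8 kcal/mol. Against the card's middle eight tenths this barrier lies over the span's upper end. The estimate came out 5.4 kcal/mol too low, a miss larger than the card's mean error of 2.3 kcal/mol. At the saddle point, C9-C2: between 2.11 Å and 2.24 Å in eight of ten of the card's reactions, 2.16 Å in their median, which is the estimate, 2.17 Å in the calculation, 0.01 Å apart; O8-C6: between 2.20 Å and 2.38 Å in eight of ten of the card's reactions, 2.29 Å in their median, which is the estimate, 2.31 Å in the calculation, 0.02 Å apart. Which of the two forming bonds is the longer, the estimate has right: O8-C6. Judged by how far the bond changes have come, the transition state is early.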